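Two bonds have to break in `O=[S:6]1(=O)[CH2:7][C:4](c2ccccc2Cl)=[C:2](C(F)(F)F)[CH2:9]1>>O=[S:6]=O.FC(F)(F)[C:2]([C:4](c1ccccc1Cl)=[CH2:7])=[CH2:9]`: C7-S6 and C9-S6, the two links that hold the sulfur in its ring. No pair of atoms that starts apart ends up joined. The starting material is a five-membered ring of one sulfur and four carbons, with one carbon-carbon double bond in it. S6 carries two oxygens, each drawn with a double bond, and its two ring neighbours are the methylene carbons C7 and C9. C4 and C2 are the two carbons of the ring double bond, with C4 bonded to C7 and C2 bonded to C9. C4 bears a phenyl ring with a chlorine on the carbon next to the point of attachment. C2 bears a trifluoromethyl group. The two methylene carbons carry no substituent beyond their hydrogens. S6 leaves with both its oxygens as a free molecule of sulfur dioxide. In the carbon piece left behind, C7-C4 rises to a double bond, C2-C9 rises to a double bond and C4-C2 drops to a single bond, which makes C7 and C9 the methylene ends of an open four-carbon chain.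

We have computed 32 reactions of this reaction's class ourselves and counted them into a card (a summary in numbers, counted over reactions of one class); as drawn, each of them is a cheletropic loss of sulfur dioxide from a 3-sulfolene to a diene; without exception they start from a 3,4-disubstituted 3-sulfolene with a methoxy, methoxycarbonyl, phenyl or trifluoromethyl group on a double-bond carbon of the ring; each holds 14 to 20 non-hydrogen atoms in all. From member to member of the card the group on the other double-bond carbon changes. A barrier counts from the minimum at the reactant end of the path; all energies are electronic, at ωB97M-V/def2-TZVP//B3LYP-D3(BJ)/def2-SVP in the gas phase. From 33.2 kcal/mol to 35.6 kcal/mol run the middle eight tenths of the card's barriers; the median of all is 33.7 kcal/mol. How far the median of the others carries as an estimate, the members show: left out in turn and given it, they are missed by 1.3 kcal/mol on the mean; for 81% of them it lies within two kcal/mol. Made without this reaction, the estimate is 33.6 kcal/mol. The calculation on this reaction itself puts the barrier at 34.5 kcal/mol. Held against the range that eight in ten of the card's barriers fill, this barrier lies inside it. The estimate stands 0.9 kcal/mol too low, which is smaller than the 1.3 kcal/mol that the card errs by on the mean. For the two breaking bonds the card keeps two counts: one of the shorter and one of the longer in each reaction; at the saddle point, the shorter breaking bond (C7-S6 here) measures 2.09 Å to 2.30 Å in eight of ten of the card's reactions, 2.22 Å by the card's estimate and 2.23 Å in the calculation; the longer breaking bond (C9-S6 here) measures 2.35 Å to 2.45 Å in eight of ten of the card's reactions, 2.41 Å by the card's estimate and 2.39 Å in the calculation.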